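I start with what hangs on the reacting atoms. Here is the drawing: `C/[CH:8]=[S+:7]/[O-:3].CC(C)(C)C(=O)[CH:2]=[CH2:6]>>CC(C)(C)C(=O)[C@H:2]1[C@@H:8](C)[S:7][O:3][CH2:6]1`. C8 carries a methyl group and one hydrogen. It is doubly bonded to S7. S7 bears O3, and the drawing puts the formal positive charge on S7 and the formal negative charge on O3. C2 carries the ketone group with its tert-butyl group. C6 is a plain methylene end, doubly bonded to C2. Partner A is `C/[CH:8]=[S+:7]/[O-:3]`, which bears O3, S7 and C8, and partner B is `[CH2:6]=[CH:2]C(=O)C(C)(C)C`, which bears C2 and C6. The step drawn here, read from left to right, is a 1,3-dipolar cycloaddition of a sulfine (a thiocarbonyl oxide) to an alkene.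

What has to change? I count two new bonds, C8-C2 and O3-C6. C8-S7 drops to a single bond. C2-C6 drops to a single bond. The new ring holds five atoms: C2, C8, S7, O3 and C6. I commit to that count.

What would one expect from these structures? The forecaster reasoned that C6 would be the site a nucleophile attacks. It thought that O3 would be the most nucleophilic end of the sulfine. The forecaster concluded that O3-C6 should be further along than C8-C2 at the transition state. It expected C8-C2 to form later because C2 carried the ketone and C8 a methyl. The forecaster pictured O3-C6 as short at the transition state, and it pictured C8-C2 as noticeably longer. The forecaster inferred a barrier height from the charge-separated dipole and the polar alkene.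

Now I go to the saddle point. The reacting atoms form a ring of five there, in an endo arrangement, with the ketone's carbonyl group s-cis to the C2-C6 double bond. I take the lengths next. The optimised structure has 2.44 Å for C8-C2 and 1.89 Å for O3-C6 at the transition state. The forecast of 2.35 Å for C8-C2 came out 0.09 Å too short, which counts as a hit. The forecast of 2.00 Å for O3-C6 came out 0.11 Å too long, which counts as a hit. For scale, the product end has C8-C2 at 1.56 Å at the product end of the path and O3-C6 at 1.41 Å.

I want a second measure beside the lengths. Bond orders are Wiberg bond orders in the IAO basis and charges are IAO charges, at B3LYP-D3(BJ)/def2-SVP. The calculation finds a C8-C2 bond order of 0.28 at the transition state and an O3-C6 bond order of 0.48. C8-C2 has made 29% of its change in bond order, and O3-C6 has made 48% of its change in bond order. The blind forecast that O3-C6 would be further along than C8-C2 at the transition state has the numbers leaning in its favour: they put O3-C6 ahead, though not by enough on every measure for a firm call. The drawn double bonds stand at a C8-S7 bond order of 1.40 at the transition state and a C2-C6 bond order of 1.39. Where does that place the saddle point on the path? The two forming bonds have made 38% of their change in bond order on average. The transition state is early. Along the path the bonds change in one stage.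

Which partner gives electrons? Partner A has given up 0.06 e of charge at the transition state, and partner B has taken up 0.06 e of charge at the transition state.

How high is the barrier? Barriers are counted from the separated molecules; unless something else is named they are given in electronic energy, in the gas phase, at ωB97M-V/def2-TZVP//B3LYP-D3(BJ)/def2-SVP. The climb comes out as a barrier of 15.1 kcal/mol in electronic energy above the separated molecules at ωB97M-V/def2-TZVP//B3LYP-D3(BJ)/def2-SVP in the gas phase. The blind forecast of 13.0 kcal/mol for the barrier in electronic energy above the separated molecules at ωB97M-V/def2-TZVP//B3LYP-D3(BJ)/def2-SVP in the gas phase came out 2.1 kcal/mol too low.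

What does bending each partner into shape cost? The 11.6 kcal/mol of electronic energy to distort partner A, the 11.2 kcal/mol of electronic energy to distort partner B and the electronic interaction energy of -19.1 kcal/mol between them add up to the barrier of 3.7 kcal/mol in electronic energy above the separated molecules at B3LYP-D3(BJ)/def2-SVP in the gas phase.

Where does the step end? It ends at a -33.6 kcal/mol reaction energy in electronic energy between the separate, relaxed molecules of the two sides at ωB97M-V/def2-TZVP//B3LYP-D3(BJ)/def2-SVP in the gas phase.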